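`CC[C:3](CC)([CH2:6]C)[S@@:4](C)=[O:8]`

Notes to self, starting with what sits where: C3 carries no hydrogen, just three ethyl groups and the sulfur S4, and S4 carries a methyl group and O8. Drawn out, the step is `CC[C:3](CC)([CH2:6]C)[S@@:4](C)=[O:8]>>CC[C:3](CC)=[CH:6]C.C[S:4][OH:8]`. As drawn, from left to right, this step is a sulfoxide syn elimination.

The left side is one molecule, the sulfoxide `CC[C:3](CC)([CH2:6]C)[S@@:4](C)=[O:8]`, with S4 drawn as a stereocentre and its bond to O8 drawn double. C6 is the methylene carbon of one ethyl group, bonded to C3; the three ethyl groups are identical as drawn, and the labels pick out one of them. H6 is one of the two hydrogens on C6. Between C6 and O8 stand two atoms, C3 and S4.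

The right side has two molecules. One is `CC[C:3](CC)=[CH:6]C`, an alkene with no sulfur in it. The other is `C[S:4][OH:8]`, a small molecule holding S4, O8 and H6, with the sulfur-oxygen link drawn single and no stereocentre at sulfur. H6-O8 is the one new bond on the product side. Two bonds are gone: H6-C6 breaks, and C3-S4 breaks, which parts the sulfur from the carbon skeleton. C6-C3 rises to a double bond.

In this class one molecule becomes two; geometries, harmonic frequencies and energies are all computed at B3LYP-D3(BJ)/def2-SVP in the gas phase; the two reaction energies told here are taken between the separate, relaxed molecules of the two sides, as the product side's energy less the reactant side's; each species counts as an ideal gas at 1 atm, 298.15 K; what is called the entropy term is minus the temperature times the change of entropy: plus where entropy is lost, minus where it is gained. This step has an electronic reaction energy of 10.1 kcal/mol; in free energy it stands at -7.2 kcal/mol: a correction of -17.3 kcal/mol. The entropy term alone comes to -15.0 kcal/mol: two molecules move and turn freely where one did, and what was vibration is now free motion; the remaining -2.3 kcal/mol of the correction comes from zero-point energy and thermal enthalpy. Leaving the class aside and counting all 8,900 computed steps in which one molecule becomes two, none larger than 27 non-hydrogen atoms, the corrections have -15.2 kcal/mol as their median, and four in five of them lie from -17.1 kcal/mol to -13.4 kcal/mol; without a class to go by, the rule by the count of molecules gives the estimate: the electronic reaction energy less 15.2 kcal/mol, with a margin of 1.9 kcal/mol. The margin is too narrow for some kinds of splitting, though, which take off about 18 kcal/mol. Narrowed to this class (127 counted steps) the median correction is -15.7 kcal/mol and four in five fall between -17.3 kcal/mol and -14.5 kcal/mol; this step lies at the lower end of that range. For a further step of the class: take 15.7 kcal/mol off its electronic reaction energy to obtain the one in free energy; margin 1.6 kcal/mol (how far that range reaches from its median: at least four in five of the counted steps stay within that margin); neither margin says how accurate a reaction energy is at this level: each measures the spread of the correction. Worked on this step, the rule by the count of molecules gives -5.1 kcal/mol; the calculation has -7.2 kcal/mol; the two lie 2.1 kcal/mol apart, outside the count's margin of 1.9 kcal/mol. The class's rule on this step: 10.1 kcal/mol less 15.7 kcal/mol gives -5.6 kcal/mol, which lies 1.6 kcal/mol from the computed -7.2 kcal/mol, inside the class's margin of 1.6 kcal/mol; of the two the class's rule lands nearer.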